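Start with what you can read off the drawing, and keep the labels in view: `C[C:3]#[N+:8][N-:2]/[CH:9]=[N:7]/c1ccc(C#N)cc1>>C[c:3]1[n:8][n:2][cH:9][n:7]1-c1ccc(C#N)cc1`. On the left, C3 carries a methyl group and stands in a triple bond to N8, which bears the formal plus charge. Next to N8 sits N2 with the formal minus charge, and N2 is joined to C9. C9 carries one hydrogen and a double bond to N7. And N7? It carries a benzene ring, with a cyano group on the ring position opposite N7. As drawn, from left to right, this step is a ring closure of an N-imidoyl nitrile imine to a 4H-1,2,4-triazole.

What has to happen in the bonds, then? You can see it from the two drawings: C3-N7 forms, and this one new bond closes the chain. The right-hand side has a five-membered ring, with the methyl group and the benzene ring as substituents on neighbouring ring atoms. Keep an eye on C3-N8, drawn triple on the left, on C9-N7, drawn double there, and on N2-C9, drawn single there.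

You need two conventions for the walk along the path. Unless something else is named, an energy here is an electronic energy at B3LYP-D3(BJ)/def2-SVP in the gas phase and a barrier is counted from the minimum at the reactant end of the path. Bond orders are Wiberg bond orders in the IAO basis and charges are IAO charges.

Now take the two atoms of the new bond, C3 and N7, and watch the gap between them. Once 1% of the stretch of the path in which the bonds change lies behind, the electronic energy at B3LYP-D3(BJ)/def2-SVP in the gas phase has come to 6.1 kcal/mol above the minimum at the reactant end of the path; C3-N7 measures 2.59 Å (bond order 0.12).

Where does the transition state lie? The transition state is reached at 16% of the stretch of the path in which the bonds change. How high is it? The calculation finds a 6.6 kcal/mol barrier in electronic energy above the minimum at the reactant end of the path at B3LYP-D3(BJ)/def2-SVP in the gas phase. Beside that barrier stands a 5.2 kcal/mol barrier in electronic energy above the minimum at the reactant end of the path at ωB97M-V/def2-TZVP//B3LYP-D3(BJ)/def2-SVP in the gas phase. How far has the bond change come there? Judged by how far the bond change has come at the transition state, 12% (under 40% early, over 60% late), the transition state is early; the per cent of the stretch says where it lies on the way, which is another measure. The path has a single stage.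

Where along the stretch does C3-N7 reach the midpoint of its change? C3-N7 has made half of its change by 56% of the stretch of the path in which the bonds change.

Stay with C3-N7 for one more look. Once 76% of the stretch of the path in which the bonds change lies behind, the electronic energy at B3LYP-D3(BJ)/def2-SVP in the gas phase has come to 13.9 kcal/mol below the minimum at the reactant end of the path; C3-N7 measures 1.71 Å (bond order 0.88).

The point at 76% of that stretch is not the path's end: its energy stands 31.5 kcal/mol above the minimum at the product end of the path. The ring closure comes with a reaction energy that comes to -45.4 kcal/mol in electronic energy between the minima at the two ends of the path at B3LYP-D3(BJ)/def2-SVP in the gas phase. B3LYP-D3(BJ)/def2-SVP puts this step's reaction energy too high: on the same geometries ωB97M-V/def2-TZVP gives -53.1 kcal/mol.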